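`COc1ccccc1[C:2]1=[CH:8][CH2:5][O:3][S@@:1](=O)[CH2:7]1`

With C7-S1 and C5-O3 to be broken, what else changes between the two sides of `COc1ccccc1[C:2]1=[CH:8][CH2:5][O:3][S@@:1](=O)[CH2:7]1>>COc1ccccc1[C:2]([CH:8]=[CH2:5])=[CH2:7].O=[S:1]=[O:3]`?

The step drawn here, read from left to right, is a retro-hetero-Diels-Alder loss of sulfur dioxide from a sultine to a diene.

The answer starts from the left side. The sultine `COc1ccccc1[C:2]1=[CH:8][CH2:5][O:3][S@@:1](=O)[CH2:7]1` has a six-membered ring of S1, O3, C5, C8, C2 and C7, and this ring holds one carbon-carbon double bond, C2-C8. S1 is bonded to C7 and to O3 in the ring, carries a doubly bound oxygen without a label outside it, and is drawn with a defined configuration. O3 links S1 to C5. C5 and C7 are methylene carbons, each with two hydrogens, and C8 has one hydrogen. C2 has no hydrogen and bears an aryl group, a benzene ring with a methoxy group on the carbon next to the point of attachment.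

On the right stand two separate molecules. The diene `[CH2:5]=[CH:8][C:2](=[CH2:7])c1ccccc1OC` is an open chain of four carbons, with C2 and C8 as its inner carbons and C7 and C5 as its methylene ends. The other product, `O=[S:1]=[O:3]`, is sulfur dioxide, with S1 doubly bound to O3 and to the unlabelled oxygen.

Both broken bonds are ring bonds: C7-S1 is lost at one end of the carbon chain and C5-O3 at the other. No link joins two atoms that were unbound on the left. The new bonds are second bonds between atoms already joined: C7-C2 rises to a double bond, C8-C5 rises to a double bond, and O3-S1 rises to a double bond. C2-C8 drops to a single bond. S1 is no stereocentre in sulfur dioxide.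

A reaction energy is the difference between the separate, relaxed molecules of the two sides; one set of geometries, optimised at B3LYP-D3(BJ)/def2-SVP, serves both levels; the energies are electronic, in the gas phase.

For this step the calculation gives a reaction energy of 11.7 kcal/mol at B3LYP/def2-SVP and of 17.7 kcal/mol at B3LYP-D3(BJ)/def2-SVP, a shift of +6.0 kcal/mol.

Among the 326 steps counted for this class, the shift has its median at +7.7 kcal/mol; +6.0 kcal/mol to +8.9 kcal/mol holds eight of ten; this step, one of those counted, lies at the lower end of that span.

Given a further step of the class, add 7.7 kcal/mol to the value at B3LYP/def2-SVP, and the result estimates that step's reaction energy at B3LYP-D3(BJ)/def2-SVP, usually to within 1.7 kcal/mol, that span's farthest reach from its median; the margin tells how well the one level can stand in for the other in this class, not how accurate either is.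

This step by the rule: 11.7 kcal/mol plus 7.7 kcal/mol comes to 19.4 kcal/mol; at B3LYP-D3(BJ)/def2-SVP the calculation gives 17.7 kcal/mol, a gap of 1.7 kcal/mol, inside the margin.

How often such an estimate holds was counted on some computed cases of the class; for further cases it may hold less often.

A basis as small as def2-SVP describes oxidised sulfur poorly. B3LYP-D3(BJ)/def2-SVP puts this step's reaction energy too high: on the same geometries ωB97M-V/def2-TZVP gives +11.1 kcal/mol.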